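Which number is "the barrier" of this step, when one saddle point can be quoted in several ways?

Take the bonds to be made and broken in `CC[S@:7](=O)[O:8][CH2:5][C:6]#[C:3]c1ccccc1Cl>>CC[S:7](=O)(=[O:8])[C:3](c1ccccc1Cl)=[C:6]=[CH2:5]`: C3-S7 forms and C5-O8 breaks. As drawn, from left to right, this step is a [2,3] rearrangement of a propargyl sulfinate to an allenyl sulfone. Read the left side along its chain. The sulfur atom S7 carries the ethyl group, an oxygen drawn double, and O8. O8 links S7 to the methylene carbon C5, C5 is bound to C6, and C6 is joined by a triple bond to C3, which carries the chlorinated benzene ring. On the right side, S7 is bonded to C3. O8-S7 rises to a double bond, C6-C5 rises to a double bond, and the triple bond C3-C6 becomes a double bond. The three carbons now form an allene. At the transition state, the reacting atoms form a ring of five atoms.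

Two questions are open. How high is that saddle point above the reactant? And how far does the answer move with the kind of energy and with the level?

We need a convention before any number: the level is ωB97M-V/def2-TZVP//B3LYP-D3(BJ)/def2-SVP in the gas phase, the energies are given in electronic energy and a barrier is counted from the reactant at its lowest located minimum, unless something else is named. On that convention the step has a barrier that comes to 34.9 kcal/mol in electronic energy above the reactant at its lowest located minimum at ωB97M-V/def2-TZVP//B3LYP-D3(BJ)/def2-SVP in the gas phase.

Now walk through the kinds of energy, keeping the same structures. The vibrations enter with a barrier that comes to 33.3 kcal/mol in electronic energy with zero-point energy above the reactant at its lowest located minimum at ωB97M-V/def2-TZVP//B3LYP-D3(BJ)/def2-SVP in the gas phase. Next comes a barrier that comes to 33.1 kcal/mol in enthalpy above the reactant at its lowest located minimum at ωB97M-V/def2-TZVP//B3LYP-D3(BJ)/def2-SVP in the gas phase. The following kind brings a barrier that comes to 34.4 kcal/mol in free energy (harmonic, 1 atm) above the reactant at its lowest located minimum at ωB97M-V/def2-TZVP//B3LYP-D3(BJ)/def2-SVP in the gas phase.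

The treatment of low modes after Grimme places each vibration's entropy between that of a harmonic oscillator and that of a free rotor, the softer the vibration the closer to the rotor, while zero-point energy and enthalpy stay harmonic. That treatment yields a barrier that comes to 33.9 kcal/mol in free energy (low modes after Grimme, 1 atm) above the reactant at its lowest located minimum at ωB97M-V/def2-TZVP//B3LYP-D3(BJ)/def2-SVP in the gas phase.

The standard state is the last choice of this kind. Changing it gives a barrier that comes to 34.4 kcal/mol in free energy (harmonic, 1 M) above the reactant at its lowest located minimum at ωB97M-V/def2-TZVP//B3LYP-D3(BJ)/def2-SVP in the gas phase. The same change on the Grimme value gives a barrier that comes to 33.9 kcal/mol in free energy (low modes after Grimme, 1 M) above the reactant at its lowest located minimum at ωB97M-V/def2-TZVP//B3LYP-D3(BJ)/def2-SVP in the gas phase.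

The level used for the geometries offers the same walk, stated as shifts. Going from electronic energy to electronic energy with zero-point energy at B3LYP-D3(BJ)/def2-SVP in the gas phase lowers the barrier, counted from the reactant at its lowest located minimum, by 1.6 kcal/mol. Going from electronic energy to enthalpy at B3LYP-D3(BJ)/def2-SVP in the gas phase lowers the barrier, counted from the reactant at its lowest located minimum, by 1.8 kcal/mol. Going from electronic energy to free energy (harmonic, 1 atm) at B3LYP-D3(BJ)/def2-SVP in the gas phase moves the barrier, counted from the reactant at its lowest located minimum, by 0.5 kcal/mol: the two values count as about the same. Going from electronic energy to free energy (low modes after Grimme, 1 atm) at B3LYP-D3(BJ)/def2-SVP in the gas phase moves the barrier, counted from the reactant at its lowest located minimum, by 1.0 kcal/mol: the two values count as about the same.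

Now hold the geometries fixed and change the level. With the saddle point and the minima on both sides kept as optimised at B3LYP-D3(BJ)/def2-SVP, the barrier in electronic energy above the reactant at its lowest located minimum in the gas phase comes to 35.7 kcal/mol at B3LYP-D3(BJ)/def2-SVP, 37.8 kcal/mol at M06-2X/def2-TZVP, 35.4 kcal/mol at ωB97X-D/def2-TZVP and 34.9 kcal/mol at ωB97M-V/def2-TZVP. Two of these can also be read as shifts. In electronic energy in the gas phase, the change from B3LYP-D3(BJ)/def2-SVP to M06-2X/def2-TZVP//B3LYP-D3(BJ)/def2-SVP raises the barrier, counted from the reactant at its lowest located minimum, by 2.1 kcal/mol. In electronic energy in the gas phase, the change from B3LYP-D3(BJ)/def2-SVP to ωB97X-D/def2-TZVP//B3LYP-D3(BJ)/def2-SVP moves the barrier, counted from the reactant at its lowest located minimum, by 0.3 kcal/mol: the two values count as about the same.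

Where does the step lead? The path ends with a -12.2 kcal/mol reaction energy in electronic energy between the minima at the two ends of the path at ωB97M-V/def2-TZVP//B3LYP-D3(BJ)/def2-SVP in the gas phase. The geometry level has a -0.6 kcal/mol reaction energy in electronic energy between the minima at the two ends of the path at B3LYP-D3(BJ)/def2-SVP in the gas phase.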